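`COC(=O)c1ccc(/[CH:3]=[CH:9]/[O:8][CH2:2][CH:1]=[CH2:5])cc1`

I start with what is drawn. C3 carries a benzene ring, and the ester group stands para to C3 on that ring. C3 is double-bonded to C9. C9 carries O8, the ether oxygen. O8 is joined to C2, a methylene carbon. C2 is joined to C1, and C1 is double-bonded to C5, a methylene end. The reaction as drawn is `COC(=O)c1ccc(/[CH:3]=[CH:9]/[O:8][CH2:2][CH:1]=[CH2:5])cc1>>COC(=O)c1ccc([C@H:3]([CH2:5][CH:1]=[CH2:2])[CH:9]=[O:8])cc1`.

As drawn, from left to right, this step is a Claisen-type [3,3]-sigmatropic rearrangement of an allyl vinyl or allyl aryl ether, sulfide or amine.

I fix the changes in the drawing. C3-C5 forms. O8-C2 breaks. C9-O8 rises to a double bond. C2-C1 rises to a double bond. C3-C9 drops to a single bond. C1-C5 drops to a single bond. The atoms C3, C9, O8, C2, C1 and C5 make a ring of six at the transition state, and its shape is a boat.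

Now the expectations from the structures. The forecaster reasoned that the aryl ring on C3 would lower the barrier. The forecaster argued that a boat barrier should sit above a chair barrier for this substrate. The forecaster expected O8-C2 to run ahead of C3-C5 along the path. The forecaster reasoned that the energy released would be moderate, and that the transition state should therefore sit central. It expected one stage, with no intermediate on the way.

I write those guesses down and walk the path. I need my terms settled. For energies, unless something else is named, an energy here is an electronic energy at B3LYP-D3(BJ)/def2-SVP in the gas phase, and a barrier is counted from the minimum at the reactant end of the path. For bonds, by bond order is meant the Wiberg bond order in the IAO basis, by charge the IAO charge.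

I look at C3-C5 and at O8-C2: 3% into the stretch of the path in which the bonds change, the electronic energy at B3LYP-D3(BJ)/def2-SVP in the gas phase stands at 16.9 kcal/mol above the minimum at the reactant end of the path; C3-C5 is 2.73 Å long (bond order 0.03), O8-C2 is 1.53 Å long (0.84).

Where does the transition state lie? The transition state lies at 38% of the stretch of the path in which the bonds change.

How high is the climb? The calculation gives a 35.9 kcal/mol barrier in electronic energy above the minimum at the reactant end of the path at ωB97M-V/def2-TZVP//B3LYP-D3(BJ)/def2-SVP in the gas phase. Beside it stands a 29.6 kcal/mol barrier in electronic energy above the minimum at the reactant end of the path at B3LYP-D3(BJ)/def2-SVP in the gas phase. The blind forecast of 32.0 kcal/mol for the barrier in electronic energy above the minimum at the reactant end of the path at B3LYP-D3(BJ)/def2-SVP in the gas phase came out 2.4 kcal/mol too high.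

For the position, the blind forecast that the transition state would be central holds: the two forming and breaking bonds have made 44% of their change in bond order at the transition state, on average: by that measure (under 40% early, over 60% late) it is central; where it lies on the way, in per cent of the stretch, is another measure.

Do C3-C5 and O8-C2 change together or one after the other? The blind forecast that O8-C2 would change before C3-C5 along the path holds: along the path C3-C5 lags behind O8-C2. In the calculation, O8-C2 is half changed at 30% of the stretch of the path in which the bonds change, and C3-C5 is half changed at 59% of that stretch.

The blind forecast that the path would run in one stage holds: along the path the bonds change in one stage.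

I go on to the far part of the stretch. I look again at C3-C5 and at O8-C2: 98% into the stretch of the path in which the bonds change, the electronic energy at B3LYP-D3(BJ)/def2-SVP in the gas phase stands at 3.6 kcal/mol above the minimum at the reactant end of the path; C3-C5 is 1.66 Å long (bond order 0.90), O8-C2 is 2.57 Å long (0.02).

At 98% of that stretch the path is not yet at its end: the energy there lies 14.9 kcal/mol above the minimum at the product end of the path. Then comes a reaction energy in electronic energy between the minima at the two ends of the path at B3LYP-D3(BJ)/def2-SVP in the gas phase that comes to -11.3 kcal/mol.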